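On seeing `C[Si](C)(C)[C:6]1=[CH:4]C[CH:8]=[CH:1]1.FC(F)[CH:5]=[O:9]>>C[Si](C)(C)[C:6]1=[CH:1][C@H:8]2C[C@@H:4]1[C@@H:5](C(F)F)[O:9]2` the forecaster thought that the difluoromethyl group made the carbonyl carbon C5 the more reactive end of the aldehyde. The step drawn here, read from left to right, is a hetero-Diels-Alder reaction of a diene with a heterodienophile. Partner A is `C[Si](C)(C)[C:6]1=[CH:4]C[CH:8]=[CH:1]1`, which bears C1, C4, C6 and C8, and partner B is `[O:9]=[CH:5]C(F)F`, which bears C5 and O9.

Partner A is a five-membered ring as drawn, with C4 and C8 as the ends of the diene and a methylene carbon between them. The trimethylsilyl group stands on C6, the neighbour of C4. Two bonds form in the drawing, C4-C5 and C8-O9. In the drawn product C6-C1 rises to a double bond, C4-C6 drops to a single bond, C1-C8 drops to a single bond and C5-O9 drops to a single bond. The methylene carbon remains as the one-atom bridge of the bicyclic product, and the trimethylsilyl group stays on C6, now an alkene carbon.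

The forecaster reasoned from the ends of the diene. The forecaster argued that the silicon-bearing carbon next to C4 could stabilise positive character developing in the allylic fragment. The forecaster concluded that C4-C5 should be the bond that had come further at the transition state. It expected C8-O9 to stay noticeably longer, with oxygen as the harder and less electrophilic end. For the barrier, the forecaster argued that the activated aldehyde should keep the electronic cost moderate. It reasoned that joining two molecules would add a free-energy charge from lost translational and rotational entropy. The forecaster pictured a transition state midway along the reaction coordinate.

The calculated transition state is the endo one, and its reacting atoms form a ring of six atoms. This saddle point has a single imaginary frequency of 472i cm-1. Where do the two new contacts stand there? On the carbon side the optimised geometry has a C4-C5 distance of 1.96 Å at the transition state. The forecast of 2.05 Å for C4-C5 came out 0.09 Å too long, which counts as a hit. On the oxygen side stands a C8-O9 distance of 2.15 Å. The forecast of 2.30 Å for C8-O9 came out 0.15 Å too long, which counts as a hit. Toward the product, the same two contacts end at a C4-C5 distance of 1.56 Å at the product end of the path and a C8-O9 distance of 1.46 Å.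

For the electronic description of this structure, the charges are IAO charges and the bond orders are of Wiberg's kind, in the IAO basis, at B3LYP-D3(BJ)/def2-SVP. How far have the two forming bonds come? The bond order of C4-C5 at the transition state, 0.50, is larger than that of C8-O9, 0.29. C4-C5 stands at 51% of its change in bond order at the transition state, and C8-O9 stands at 31% of its change in bond order. The frame of partner A shows a C6-C1 bond order of 1.41, a C4-C6 bond order of 1.32 and a C1-C8 bond order of 1.46. The carbonyl of partner B has a C5-O9 bond order of 1.43. Across the pair of new bonds, the two forming bonds have made 41% of their change in bond order on average, alongside a synchronicity of 0.75 at the transition state. The blind forecast that the transition state would be central holds: this is a central transition state. The path runs in one stage. The motion at the saddle point is shared out as well: C4-C5 makes up 72% of the stretching of the two forming bonds in the imaginary mode, and C8-O9 makes up 28% of the stretching of the two forming bonds in the imaginary mode.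

What happens to the charge on the way to this point? Between the molecules, partner A has given up 0.30 e of charge at the transition state, and partner B has taken up 0.30 e of charge at the transition state. The carbonyl carbon goes from a charge of 0.24 e on C5 at the reactant end of the path to a charge of 0.12 e on C5 at the transition state. The carbonyl oxygen goes from a charge of -0.35 e on O9 at the reactant end of the path to a charge of -0.47 e on O9 at the transition state. The diene end bound for the oxygen goes from a charge of -0.13 e on C8 at the reactant end of the path to a charge of 0.00 e on C8 at the transition state. The diene end bound for the carbonyl carbon goes from a charge of -0.14 e on C4 at the reactant end of the path to a charge of -0.12 e on C4 at the transition state.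

Energies come next, and the level is ωB97M-V/def2-TZVP//B3LYP-D3(BJ)/def2-SVP in the gas phase, the energies are given in free energy (low modes after Grimme, 1 atm) and a barrier is counted from the separated molecules, unless something else is named. What does it take to bring both molecules into this shape? Two distorted fragments have to be paid for, and the electronic distortion energy of partner B at B3LYP-D3(BJ)/def2-SVP in the gas phase, 15.3 kcal/mol, is smaller than that of partner A, 20.6 kcal/mol. The 20.6 kcal/mol of electronic energy to distort partner A, the 15.3 kcal/mol of electronic energy to distort partner B and the electronic interaction energy of -29.9 kcal/mol between them add up to the barrier of 6.0 kcal/mol in electronic energy above the separated molecules at B3LYP-D3(BJ)/def2-SVP in the gas phase. Between the relaxed ends of the step lies a -0.6 kcal/mol reaction energy in free energy (low modes after Grimme, 1 atm) between the separate, relaxed molecules of the two sides at ωB97M-V/def2-TZVP//B3LYP-D3(BJ)/def2-SVP in the gas phase. The climb in free energy to the saddle point is a barrier that comes to 28.9 kcal/mol in free energy (low modes after Grimme, 1 atm) above the separated molecules at ωB97M-V/def2-TZVP//B3LYP-D3(BJ)/def2-SVP in the gas phase. The blind forecast of 27.0 kcal/mol for the barrier in free energy (low modes after Grimme, 1 atm) above the separated molecules at ωB97M-V/def2-TZVP//B3LYP-D3(BJ)/def2-SVP in the gas phase came out 1.9 kcal/mol too low, which counts as a hit.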